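Start at the reactant end of the path, with every bond still as it stands on the left of this scheme: `CC[C:6](=[O:9])/[CH:5]=[C:2](/C)[O:1][C:3](=O)COC>>CC/[C:6]([O:9][C:3](=O)COC)=[CH:5]/[C:2](C)=[O:1]`. As drawn, from left to right, this step is a 1,5-shift of an acyl group between the two oxygens of an enol ester of a 1,3-dicarbonyl compound.

Reading a drawing like this, I go through the left side atom by atom. C6 is a ketone carbon: it carries O9 as its carbonyl oxygen, an ethyl group and the vinyl carbon C5. C5 bears one hydrogen and is joined by a double bond to C2. C2 carries a methyl group and the oxygen O1. O1 is the ester oxygen of the enol ester and links C2 to the acyl carbon C3. C3 holds its own carbonyl oxygen, which has no label, and a methoxymethyl group, so the group on the move is a methoxyacetyl group. The chain O1, C2, C5, C6, O9 connects the two oxygens that C3 moves between.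

Now the changes. One bond forms and one breaks, and both sit at C3. O9-C3 forms: the ketone oxygen takes up the acyl carbon. O1-C3 breaks: the enol oxygen gives it up. The other four bonds on the list lie along the chain, and each one changes its order. C6-C5 rises to a double bond. C5-C2 drops to a single bond. C2-O1 rises to a double bond. O9-C6 drops to a single bond.

The right side of the scheme is again an enol ester on the same carbon skeleton, with the roles of the two ends swapped. C6 now bears the ester oxygen O9 and still carries the ethyl group. C2 is now the ketone carbon, with O1 as its carbonyl oxygen and the methyl group beside it. C5 keeps its hydrogen and stays in the middle of the chain. The methoxyacetyl group comes through with its own atoms unchanged. The two ends of the chain differ by one substituent, ethyl on C6 and methyl on C2, so the acyl group leaves the oxygen on the methyl-bearing carbon and arrives at the oxygen on the ethyl-bearing carbon.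

Energies are electronic, at B3LYP-D3(BJ)/def2-SVP in the gas phase, counted from the minimum at the reactant end of the path; how far a bond has come means the share made of its change in Wiberg bond order between the path's two ends. The barrier comes to 14.0 kcal/mol, the reaction energy to +1.7 kcal/mol. The saddle point in numbers: O9-C3 1.71 Å (bond order 0.50) and O1-C3 1.72 Å (bond order 0.49). At the saddle point the two forming and breaking bonds have come 50% of their way on the mean; its class, 73 steps computed alike, has a median of 50%, with eight of ten from 49% to 51%: this step lies at that median. Halved at the median of their reaction energies, +0.3 kcal/mol, these steps show a median of 50% at the saddle points of the half with the lower reaction energies and of 51% in the other half: within a point of each other: in this class the two halves do not part; this step is of the half with the higher reaction energies. Three classes computed alike, in the order of their median reaction energies, each with that median and with the median of how far the bonds have come at its saddle points: 67 steps of the kind a diimide reduction of an alkyne: -89.5 kcal/mol, 15%; 299 steps of the kind a 1,3-dipolar cycloaddition of a sulfine (a thiocarbonyl oxide) to an alkene: -30.6 kcal/mol, 37%; this step's own class, 73 steps: +0.3 kcal/mol, 50%. Within one point of the median of this step's class: there lie eight of ten or more of its steps, and so much a next step of the class has to allow for. At the more reliable ωB97M-V/def2-TZVP the median reaction energy for the 1,3-dipolar cycloaddition of a sulfine to an alkene would be about -27 kcal/mol in place of -30.6 kcal/mol.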